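Let me start with what is drawn. `CC(=O)c1c[n:4][c:3]([N:1]=[N+:8]=[N-:6])s1>>CC(=O)c1c[n:4]2[c:3](s1)[n:1][n:8][n:6]2`

I read the left side. There is a five-membered ring of sulfur, C3, N4 and two further carbons. C3 stands between sulfur and N4. C3 also carries the azide chain, N1 then N8 then N6, with a formal plus on N8 and a formal minus on N6. An acetyl group sits on the ring carbon bonded to sulfur, and that carbon holds no label. The other unlabelled ring carbon carries a hydrogen and is bonded to N4.

Now the right side. The chain end N6 is bonded to N4. N1 stays on C3, and N8 stays between N1 and N6. Counting round N4, C3, N1, N8 and N6, I get a new five-membered ring of four nitrogens and one carbon, and it shares N4 and C3 with the old ring. The formal charges on N8 and N6 are gone. The drawing keeps the acetyl group as it is on both sides.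

As drawn, from left to right, this step is an azide-tetrazole ring closure.

One bond is new as drawn: N4-N6 forms. N4 is a ring atom, and N6 is the outer end of the chain. My attention goes to these two atoms.

I fix my terms now. The level is B3LYP-D3(BJ)/def2-SVP in the gas phase and the energies are given in electronic energy, unless something else is named; a barrier is counted from the minimum at the reactant end of the path. By bond order is meant the Wiberg bond order in the IAO basis, by charge the IAO charge.

I look at N4-N6. At 3% of the stretch of the path in which the bonds change the electronic energy at B3LYP-D3(BJ)/def2-SVP in the gas phase is 17.3 kcal/mol above the minimum at the reactant end of the path, with N4-N6 at 2.41 Å (bond order 0.11).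

Next I want the top of the path. Where does the transition state lie? The transition state lies at 50% of the stretch of the path in which the bonds change.

How high does it stand? The climb to it comes out as a barrier of 24.5 kcal/mol in electronic energy above the minimum at the reactant end of the path at B3LYP-D3(BJ)/def2-SVP in the gas phase. Beside that stands a barrier of 22.5 kcal/mol in electronic energy above the minimum at the reactant end of the path at ωB97M-V/def2-TZVP//B3LYP-D3(BJ)/def2-SVP in the gas phase.

How far has the bond change come at that point? Judged by how far the bond change has come at the transition state, 40% (under 40% early, over 60% late), the transition state is central; the per cent of the stretch says where it lies on the way, which is another measure.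

And where does N4-N6 alone stand on the way? N4-N6 reaches half of its change at 59% of the stretch of the path in which the bonds change.

The path has a single stage.

I go back to N4-N6 once more, on the other side of the top. At 96% of the stretch of the path in which the bonds change the electronic energy at B3LYP-D3(BJ)/def2-SVP in the gas phase is 12.6 kcal/mol above the minimum at the reactant end of the path, with N4-N6 at 1.45 Å (bond order 1.07).

The point at 96% of that stretch is not the path's end: its energy stands 4.8 kcal/mol above the minimum at the product end of the path. The calculation gives the step a 7.8 kcal/mol reaction energy in electronic energy between the minima at the two ends of the path at B3LYP-D3(BJ)/def2-SVP in the gas phase. B3LYP-D3(BJ)/def2-SVP puts this step's reaction energy too high: on the same geometries ωB97M-V/def2-TZVP gives +0.8 kcal/mol.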